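The forecaster thought first of the carbon that carries the chlorine. The step as drawn brings the methanethiolate to that carbon of the substrate: `CN(c1cc(ccc1)-n1c(nc2[c:4]([Cl:9])nc(nc21)C)OC(=O)Oc1ccccc1)C.C[S-:8]>>[S:8]([c:4]1nc(C)nc2n(c(nc12)OC(Oc1ccccc1)=O)-c1cccc(c1)N(C)C)C.[Cl-:9]`. The change drawn is an attack by an anionic nucleophile on a halogen-bearing aromatic carbon.

How reactive should that carbon be? The forecaster reasoned that C4 was strongly activated, with a ring nitrogen beside it and a second nitrogen across the ring. It reasoned that negative charge pushed in by the sulfur would spread onto both nitrogens.

What should the transition state look like? The forecaster expected one fairly balanced transition state with C4 pyramidalised. The sulfur would be almost bonded to C4. The forecaster thought that C4-Cl9 would be clearly stretched. It reasoned that chloride departure should be well advanced once the ring had taken up the charge.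

How high should the barrier be? The forecaster reasoned that the bare anion would be highly reactive in the gas phase. It argued that the two bound partners would have to give up their binding and localise the charge. It judged that a strongly exergonic step should favour a low barrier. The forecaster assumed that entropy would change little between the bound partners and the transition state.

What does the calculation say? A neural network potential named OrbMol v2 yielded structures and energies. Throughout, the scale is gas-phase free energy (298 K and 1 atm, low modes after Grimme), from the complex of both partners. This step has a 6.4 kcal/mol barrier. The blind forecast of 9.0 kcal/mol for the barrier ended up 2.6 kcal/mol too high. For the whole step the calculation yields a -34.2 kcal/mol reaction energy, between the minima at either end, with the products together as one complex. The start is one located arrangement of the partners, in one conformer, which need not be the lowest.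

What of the new bond to sulfur? Bond orders (Wiberg) and charges were taken from GFN2-xTB. In the product stands C4-S8 measuring 1.75 Å at the path's product end. At the saddle point the calculation shows C4-S8 with a bond order of 0.28 at the saddle point. The optimised structure there has C4-S8 at 2.66 Å in the transition state. The guess of 2.20 Å for C4-S8 was 0.46 Å too short.

And the bond to chlorine? The reactant side shows C4-Cl9 measuring 1.73 Å at the path's start. The transition state carries C4-Cl9 with a bond order of 0.95 in the transition state. Its geometry has a C4-Cl9 separation of 1.74 Å in the transition structure. The guess of 2.00 Å for C4-Cl9 came out 0.26 Å too long. The potential was built to copy ωB97M-V/def2-TZVPD. A shift fitted to DFT on related steps lowered the energy of the saddle point by three tenths of a kcal/mol.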